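Start with what you can read off the drawings. One partner is `COc1ccc([C:3](=[O:4])[CH:8]=[C:10]=[O:1])cc1`: C10 carries O1 and is bonded to C8, and C3 carries O4 and the benzene ring with its methoxy group. The other partner is an alkyne, `[CH:7]#[C:9]OC` in the methoxy member and `[CH:7]#[C:9]C` in the methyl member. What must happen? O4-C9 forms and C10-C7 forms. The product of the methoxy member is `COc1ccc(-c2cc(=O)cc(OC)o2)cc1`, with a six-membered ring.

Which group is changed? The one on C9: methoxy in one member, methyl in the other. You see that it stands directly on a reacting atom, the alkyne carbon that takes up O4, while C7 at the other alkyne end carries its hydrogen.

What would you expect from that? The forecaster reasoned that C10 would be strongly electrophilic and would want an electron-rich alkyne. It expected the oxygen lone pair of the methoxy group to push density onto C7 and to spread the positive character growing on C9. A methyl group would do both only weakly. The forecaster concluded that the methoxy member would have the lower barrier and that the gap would be of the size typical for replacing a weak alkyl donor by a strong alkoxy donor.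

Barriers are counted from the separated molecules; unless something else is named they are given in electronic energy, in the gas phase, at ωB97M-V/def2-TZVP//B3LYP-D3(BJ)/def2-SVP. The blind forecast that the methoxy member would have the lower barrier holds: the barrier in electronic energy above the separated molecules at ωB97M-V/def2-TZVP//B3LYP-D3(BJ)/def2-SVP in the gas phase for the methoxy member, 10.3 kcal/mol, is lower than that for the methyl member, 20.4 kcal/mol. On the gap itself, the blind forecast of 7.0 kcal/mol for the gap by which the methoxy member would lie below the other, both barriers taken in electronic energy above the separated molecules at ωB97M-V/def2-TZVP//B3LYP-D3(BJ)/def2-SVP in the gas phase, came out 3.1 kcal/mol too small. Put as one difference, the barrier in electronic energy above the separated molecules at ωB97M-V/def2-TZVP//B3LYP-D3(BJ)/def2-SVP in the gas phase of the methyl member lies 10.1 kcal/mol above that of the methoxy member.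

Now open up the two transition states. The charges are IAO charges and the bond orders are of Wiberg's kind, in the IAO basis, at B3LYP-D3(BJ)/def2-SVP. The group stands on C9, and that is the atom to look at next. What charge does it carry? The charge on C9 at the transition state of the methyl member, 0.15 e, is more negative than that at the transition state of the methoxy member, 0.28 e. At O4, the partner of C9, the charge on O4 at the transition state of the methyl member, -0.48 e, is more positive than that at the transition state of the methoxy member, -0.51 e. How far have the forming bonds come? The mean share of their change in bond order that the two forming bonds have made at the transition state of the methoxy member, 15%, is smaller than that at the transition state of the methyl member, 24%. Which one is further along in each member? C10-C7 is further along than O4-C9 at the transition state of the methoxy member, and at the transition state of the methyl member, O4-C9 is less advanced than C10-C7. How evenly do they change? The synchronicity at the transition state of the methoxy member, 0.16, is smaller than that at the transition state of the methyl member, 0.48. Where on the path does that place the saddle point? The transition state is early in both members. Where does the step end? The reaction energy in electronic energy between the separate, relaxed molecules of the two sides at ωB97M-V/def2-TZVP//B3LYP-D3(BJ)/def2-SVP in the gas phase for the methoxy member, -68.3 kcal/mol, is lower than that for the methyl member, -57.0 kcal/mol.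

Back to the atoms of C10-C7, starting with C10: the charge on C10 at the transition state of the methoxy member, 0.43 e, and that at the transition state of the methyl member, 0.42 e, are about the same. Then C7: the charge on C7 at the transition state of the methyl member, -0.26 e, is more positive than that at the transition state of the methoxy member, -0.32 e. Does the charge on C7 go along with the barrier in this pair?

In this pair the lower barrier in electronic energy above the separated molecules at ωB97M-V/def2-TZVP//B3LYP-D3(BJ)/def2-SVP in the gas phase goes with the more negative charge on C7 at the transition state.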